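Two groups mark the reactant `CC[C@@:4]1(C2CC2)[CH2:1][C:7](=O)[O:3]1`: an ethyl group and a cyclopropyl group, both on the ring carbon C4. C4 is also bonded to the ring oxygen O3 and the methylene carbon C1. C7 is the carbonyl carbon, bonded to C1 and O3. The ring of this molecule has four atoms. The step as drawn is `CC[C@@:4]1(C2CC2)[CH2:1][C:7](=O)[O:3]1>>CC[C:4](C1CC1)=[CH2:1].O=[C:7]=[O:3]`. As drawn, from left to right, this step is a loss of carbon dioxide from a beta-lactone ([2+2] cycloreversion to an alkene). The bonds C1-C7 and C4-O3 break. C1-C4 rises to a double bond, and O3-C7 rises to a double bond.

The forecaster reasoned that the carbon-oxygen bond would break ahead of the carbon-carbon bond. Positive charge should then build on C4, while the departing fragment should carry negative charge. The ethyl and cyclopropyl groups on C4 were expected to release electrons toward that center, and that should lower the barrier. The cyclopropyl group should be especially effective at this. The forecaster judged that two ring bonds would still have to be largely broken before the new double bonds were complete. Opening the four-membered ring and forming carbon dioxide were expected to drive the step. Conjugation of the new alkene with the cyclopropyl group should add to that. Two single bonds would be lost against two pi bonds gained; the forecaster concluded that the step should be downhill.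

Unless something else is named, an energy here is an electronic energy at ωB97M-V/def2-TZVP on geometries from B3LYP-D3(BJ)/def2-SVP in the gas phase, and a barrier is counted from the reactant at its lowest located minimum. For this saddle point the calculation gives a barrier in electronic energy above the reactant at its lowest located minimum at ωB97M-V/def2-TZVP//B3LYP-D3(BJ)/def2-SVP in the gas phase that comes to 35.6 kcal/mol. The blind forecast of 35.0 kcal/mol for the barrier in electronic energy above the reactant at its lowest located minimum at ωB97M-V/def2-TZVP//B3LYP-D3(BJ)/def2-SVP in the gas phase came out 0.6 kcal/mol too low, which counts as a hit.

The path also begins at a minimum of its own, a second starting point for the count. That start yields a barrier in electronic energy above the minimum at the reactant end of the path at ωB97M-V/def2-TZVP//B3LYP-D3(BJ)/def2-SVP in the gas phase that comes to 34.7 kcal/mol.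

Other levels of theory can be applied to the same structures. Keeping the structures of the saddle point and of the minima on both sides as B3LYP-D3(BJ)/def2-SVP gave them, the barrier in electronic energy above the reactant at its lowest located minimum in the gas phase is 31.4 kcal/mol at B3LYP-D3(BJ)/def2-SVP, 30.4 kcal/mol at B3LYP/6-31G(d), 26.7 kcal/mol at B3LYP-D3(BJ)/def2-TZVP, 39.4 kcal/mol at M06-2X/6-31G(d) and 35.6 kcal/mol at ωB97M-V/def2-TZVP. Three shifts are measured against the level that supplied the geometries. Set against B3LYP-D3(BJ)/def2-SVP, B3LYP/6-31G(d)//B3LYP-D3(BJ)/def2-SVP moves the barrier, counted from the reactant at its lowest located minimum, by 0.9 kcal/mol, which counts as about the same, both in electronic energy in the gas phase. Then, set against B3LYP-D3(BJ)/def2-SVP, B3LYP-D3(BJ)/def2-TZVP//B3LYP-D3(BJ)/def2-SVP lowers the barrier, counted from the reactant at its lowest located minimum, by 4.7 kcal/mol, both in electronic energy in the gas phase. Finally, set against B3LYP-D3(BJ)/def2-SVP, M06-2X/6-31G(d)//B3LYP-D3(BJ)/def2-SVP raises the barrier, counted from the reactant at its lowest located minimum, by 8.0 kcal/mol, both in electronic energy in the gas phase.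

The path ends at the products. Its closing figure is a reaction energy in electronic energy between the minima at the two ends of the path at ωB97M-V/def2-TZVP//B3LYP-D3(BJ)/def2-SVP in the gas phase that comes to -8.6 kcal/mol. Beside it stands a reaction energy in electronic energy between the minima at the two ends of the path at B3LYP-D3(BJ)/def2-SVP in the gas phase that comes to -11.3 kcal/mol. The alkene and carbon dioxide can also be taken apart and relaxed on their own. The calculation then arrives at a reaction energy in electronic energy between the separate, relaxed molecules of the two sides at ωB97M-V/def2-TZVP//B3LYP-D3(BJ)/def2-SVP in the gas phase that comes to -3.9 kcal/mol. The blind forecast of -17.0 kcal/mol for the reaction energy in electronic energy between the separate, relaxed molecules of the two sides at ωB97M-V/def2-TZVP//B3LYP-D3(BJ)/def2-SVP in the gas phase came out 13.1 kcal/mol too low.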